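`O=C(C(F)(F)F)/[CH:3]=[S+:6]/[O-:4].COC(=O)OC[C:2]#[CH:8]`

The bonds of this step change in a ring of five atoms: C3, S6 and O4 of the sulfine, and C8 and C2 of the alkyne. The reaction is `O=C(C(F)(F)F)/[CH:3]=[S+:6]/[O-:4].COC(=O)OC[C:2]#[CH:8]>>COC(=O)OC[C:2]1=[CH:8][O:4][S:6][C@H:3]1C(=O)C(F)(F)F`. As drawn, from left to right, this step is a 1,3-dipolar cycloaddition of a sulfine (a thiocarbonyl oxide) to an alkyne. This sulfine has two forms, and this step starts from the one with the larger group on carbon across from the oxygen; its barrier and reaction energy count from that form alone.

In the sulfine, C3 carries one hydrogen and a carbonyl group that bears the trifluoromethyl group, and C3 is double-bonded to S6. O4 is bonded to S6, and the drawing puts a plus on S6 and a minus on O4. C3 and O4 are thus the two ends of the unit C3, S6, O4. In the alkyne, C8 is the terminal carbon with its hydrogen, and C2 carries the methylene group that links to the methyl carbonate. C2-C8 is the triple bond. Two bonds form: C3-C2 and O4-C8. The drawing fixes the pairing: the substituted alkyne carbon C2 goes to C3, and the terminal carbon C8 goes to O4. C3-S6 drops to a single bond. In the drawn product, C2 and C8 share a double bond, S6 stands between O4 and C3, and the ring runs C2, C8, O4, S6, C3. The carbonyl group on C3 and the methyl carbonate come through the drawing unchanged. Open at this stage are the place of the transition state on the path, its height, and the progress of the two new bonds there.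

Energies are given in electronic energy at B3LYP-D3(BJ)/def2-SVP in the gas phase and a barrier is counted from the complex of the two partners, unless something else is named; by bond order is meant the Wiberg bond order in the IAO basis. The path runs in one stage. Where does the transition state lie? The transition state is reached at 39% of the stretch of the path in which the bonds change. For C3 with C2 and O4 with C8, the point at 39% of the stretch of the path in which the bonds change has an electronic energy at B3LYP-D3(BJ)/def2-SVP in the gas phase of 18.9 kcal/mol above the complex of the two partners, with 2.29 Å for C3-C2 (bond order 0.31), 2.03 Å for O4-C8 (0.36). How high is the barrier? The calculation gives a barrier that comes to 18.9 kcal/mol above the complex of the two partners, in electronic energy at B3LYP-D3(BJ)/def2-SVP in the gas phase; beside it stands a barrier that comes to 28.0 kcal/mol above the complex of the two partners, in electronic energy at ωB97M-V/def2-TZVP//B3LYP-D3(BJ)/def2-SVP in the gas phase. How far have the two new bonds come at the transition state? The two forming bonds have made 32% of their change in bond order at the transition state, on average: by that measure (under 40% early, over 60% late) it is early; where it lies on the way, in per cent of the stretch, is another measure. The transition state is s-trans: the non-reacting carbonyl group on C3 has its oxygen on the side of its bond to C3 away from the double bond C3-S6.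

The bonds to watch stay C3-C2 and O4-C8: the point at 76% of the stretch of the path in which the bonds change has an electronic energy at B3LYP-D3(BJ)/def2-SVP in the gas phase of 12.9 kcal/mol below the complex of the two partners, with 1.89 Å for C3-C2 (bond order 0.79), 1.59 Å for O4-C8 (0.90). From the point at 76% of that stretch the energy has 43.5 kcal/mol yet to fall to the minimum at the product end of the path. The step has a -56.4 kcal/mol reaction energy between the minima at the two ends of the path, in electronic energy at B3LYP-D3(BJ)/def2-SVP in the gas phase. A basis as small as def2-SVP describes oxidised sulfur poorly. With the geometries unchanged, a better level, ωB97M-V/def2-TZVP, gives this step a reaction energy of -47.4 kcal/mol.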